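The ketene `O=[C:3]=[C:2](F)F` carries two fluorines on C2 and its oxygen on C3, and the alkyne `[CH:1]#[C:9]OC` carries a methoxy group on C9 and a hydrogen on C1. The two join as drawn in `O=[C:3]=[C:2](F)F.CO[C:9]#[CH:1]>>CO[C:9]1=[CH:1][C:3](=O)[C:2]1(F)F`: C2-C9 forms and C3-C1 forms. The product `COC1=CC(=O)C1(F)F` holds a four-membered ring. The second member, `O=[C:3]=[C:2](F)F.Cl[C:9]#[CH:1]>>O=[C:3]1[C:2](F)(F)[C:9](Cl)=[CH:1]1`, is the same reaction with chlorine in place of the methoxy group, and its product is `O=[C:3]1[CH:1]=[C:9](Cl)[C:2]1(F)F`. The one change sits directly on C9, an atom that gains a bond.

The forecaster reasoned that C3 would be the electrophilic site of a strongly electron-poor ketene. It reasoned that the barrier would depend on how nucleophilic the alkyne would be at C1 and on how well the group on C9 could carry positive charge. The methoxy oxygen should push electron density into the triple bond and should take up charge from C9. The forecaster judged chlorine to be a weak donor that would leave the alkyne less nucleophilic. The forecaster expected the methoxy member to have the lower barrier, and it reasoned that the gap would reflect the difference between a strong donor and a weak one.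

Barriers are counted from the separated molecules; unless something else is named they are given in electronic energy, in the gas phase, at ωB97M-V/def2-TZVP//B3LYP-D3(BJ)/def2-SVP. The blind forecast that the methoxy member would have the lower barrier holds: the barrier in electronic energy above the separated molecules at ωB97M-V/def2-TZVP//B3LYP-D3(BJ)/def2-SVP in the gas phase for the chloro member, 10.9 kcal/mol, is higher than that for the methoxy member, 2.9 kcal/mol. As for the size of the difference, the blind forecast of 6.0 kcal/mol for the gap by which the methoxy member would lie below the other, both barriers taken in electronic energy above the separated molecules at ωB97M-V/def2-TZVP//B3LYP-D3(BJ)/def2-SVP in the gas phase, came out 2.0 kcal/mol too small, which counts as a hit. Computed directly, the barrier in electronic energy above the separated molecules at ωB97M-V/def2-TZVP//B3LYP-D3(BJ)/def2-SVP in the gas phase of the chloro member lies 8.0 kcal/mol above that of the methoxy member.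

Each member has its own transition state, and the questions go to it bond by bond. The varied group stands on C9. The bond to look at is C2-C9, and beside it C3-C1. The bond orders are of Wiberg's kind, in the IAO basis and the charges are IAO charges, at B3LYP-D3(BJ)/def2-SVP. Between these two bonds, C3-C1 is further along than C2-C9 at the transition state of the methoxy member, and at the transition state of the chloro member, C3-C1 is further along than C2-C9. For the position on the path, the transition state is early in both members.

How far have the two bonds come? The mean share of their change in bond order that the two forming bonds have made at the transition state of the methoxy member, 14%, is smaller than that at the transition state of the chloro member, 21%. How evenly do they change? The synchronicity at the transition state of the methoxy member, 0.20, is smaller than that at the transition state of the chloro member, 0.38. Where the step ends, the reaction energy in electronic energy between the separate, relaxed molecules of the two sides at ωB97M-V/def2-TZVP//B3LYP-D3(BJ)/def2-SVP in the gas phase for the methoxy member, -86.1 kcal/mol, is lower than that for the chloro member, -78.0 kcal/mol.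

Now the reacting atoms. At the two ends of C2-C9, the charge on C9 at the transition state of the methoxy member, 0.24 e, is more positive than that at the transition state of the chloro member, -0.04 e, and the charge on C2 at the transition state of the chloro member, 0.37 e, is more positive than that at the transition state of the methoxy member, 0.34 e. Across C3-C1, the charge on C3 at the transition state of the methoxy member, 0.28 e, and that at the transition state of the chloro member, 0.27 e, are about the same, and the charge on C1 at the transition state of the methoxy member, -0.28 e, is more negative than that at the transition state of the chloro member, -0.20 e.

Does the charge on C1 go along with the barrier in this pair?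

In this pair the lower barrier in electronic energy above the separated molecules at ωB97M-V/def2-TZVP//B3LYP-D3(BJ)/def2-SVP in the gas phase goes with the more negative charge on C1 at the transition state.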